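`C[CH:4](O)[NH2:8].[H]/[N:5]=[N:2]/[H]`

Four bonds to hydrogen carry this reaction. N2-H4 forms and N5-H8 forms, while C4-H4 breaks and N8-H8 breaks. The two partners are `C[CH:4](O)[NH2:8]` and `[H]/[N:5]=[N:2]/[H]`, and they end as `[H]/[N:8]=[C:4](\C)O` and `[NH2:5][NH2:2]`.

What do the drawn structures say about the atoms involved? C4 bears a methyl group, a hydroxyl group, the hydrogen H4 and the amino nitrogen N8, which in turn holds H8. The other partner is a pair of doubly bonded nitrogens, N2 and N5, each with one hydrogen of its own. H4 goes from C4 to N2, H8 goes from N8 to N5. The bond C4-N8 rises to a double bond, and N2-N5 drops to a single bond. The reacting atoms C4, H4, N2, N5, H8 and N8 close a ring of six atoms at the transition state.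

Three questions are open. Where on the path does the transition state lie? How far has each of the four bonds to hydrogen come there? And how high is the barrier?

Two conventions come ahead of any number. For the energies, the level is B3LYP-D3(BJ)/def2-SVP in the gas phase and the energies are given in electronic energy, unless something else is named; a barrier is counted from the complex of the two partners. For the bonds, by bond order is meant the Wiberg bond order in the IAO basis, by charge the IAO charge.

Where do the two hydrogens stand at the reactant end of the path? The things to look at are the distances from H4 to N2 and from H8 to N5, beside the two bonds that still hold these hydrogens. The calculation gives the following: 2% into the stretch of the path in which the bonds change, the electronic energy at B3LYP-D3(BJ)/def2-SVP in the gas phase stands at 12.0 kcal/mol above the complex of the two partners; N2-H4 is 1.79 Å long (bond order 0.08), N5-H8 is 1.95 Å long (0.07), C4-H4 is 1.11 Å long (0.84), N8-H8 is 1.03 Å long (0.86).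

Do the bond changes come in separate episodes? According to the calculation, along the path the bonds change in one stage.

Where is the top? The calculation finds that the transition state lies at 61% of the stretch of the path in which the bonds change. Also, judged by how far the bond changes have come, the transition state is central.

How do the two transfers compare at that top? Take the two new bonds to nitrogen: N2-H4 is further along than N5-H8 at the transition state. Take the two bonds that are given up: at the transition state, C4-H4 is further along than N8-H8. Within the transfer of H8 itself, at the transition state, N5-H8 and N8-H8 are about equally far along.

How high is the top? The calculation gives a 30.2 kcal/mol barrier in electronic energy above the complex of the two partners at B3LYP-D3(BJ)/def2-SVP in the gas phase. On the same geometries, the second method gives a 39.8 kcal/mol barrier in electronic energy above the complex of the two partners at ωB97M-V/def2-TZVP//B3LYP-D3(BJ)/def2-SVP in the gas phase.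

What remains is the product end. There the question is where H4 and H8 have settled, and what is left of their old bonds to C4 and N8. In the calculation, 97% into the stretch of the path in which the bonds change, the electronic energy at B3LYP-D3(BJ)/def2-SVP in the gas phase stands at 2.8 kcal/mol above the complex of the two partners; N2-H4 is 1.02 Å long (bond order 0.88), N5-H8 is 1.03 Å long (0.81), C4-H4 is 1.94 Å long (0.04), N8-H8 is 1.71 Å long (0.11).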